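`[N-:4]=[N+:5]=[O:6].COC(=O)C[C:7](C)=[CH2:3]`

Alkene side first: C7 carries a methyl group and a methylene that leads on to the ester group, while C3 is a bare methylene end. The other partner is the three-atom chain N4, N5, O6, with N4 at one end and O6 at the other. As drawn: `[N-:4]=[N+:5]=[O:6].COC(=O)C[C:7](C)=[CH2:3]>>COC(=O)C[C@@:7]1(C)[N:4]=[N:5][O:6][CH2:3]1`. As drawn, from left to right, this step is a 1,3-dipolar cycloaddition of nitrous oxide to an alkene. O6-C3 forms and N4-C7 forms, closing a ring of five atoms. C3-C7 drops to a single bond, and O6-N5 drops to a single bond.

The forecaster reasoned that the three-atom partner was a stable, reluctant molecule with a wide gap between its frontier orbitals. It reasoned that orbital overlap with the alkene would be poor in both directions. The chain would have to bend a long way before bonding paid off. The forecaster judged that the alkyl groups on C7 would have a small net effect on the barrier. The forecaster reasoned that trading two pi bonds for two sigma bonds should release energy. It expected the cost of bending the chain and the weak oxygen-nitrogen bond of the ring to offset part of that. The reaction should then be only moderately exothermic.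

Now the energies. The level is ωB97M-V/def2-TZVP//B3LYP-D3(BJ)/def2-SVP in the gas phase, the energies are given in electronic energy and a barrier is counted from the separated molecules, unless something else is named. Bare electronic energy comes first: the saddle point carries a barrier of 29.8 kcal/mol at ωB97M-V/def2-TZVP//B3LYP-D3(BJ)/def2-SVP in the gas phase, in electronic energy, above the separated molecules. The blind forecast of 29.0 kcal/mol for the barrier in electronic energy above the separated molecules at ωB97M-V/def2-TZVP//B3LYP-D3(BJ)/def2-SVP in the gas phase came out 0.8 kcal/mol too low, which counts as a hit.

Zero-point energy brings a barrier of 30.8 kcal/mol at ωB97M-V/def2-TZVP//B3LYP-D3(BJ)/def2-SVP in the gas phase, in electronic energy with zero-point energy, above the separated molecules. Enthalpy gives a barrier of 30.0 kcal/mol at ωB97M-V/def2-TZVP//B3LYP-D3(BJ)/def2-SVP in the gas phase, in enthalpy, above the separated molecules. Free energy comes to a barrier of 42.2 kcal/mol at ωB97M-V/def2-TZVP//B3LYP-D3(BJ)/def2-SVP in the gas phase, in free energy (harmonic, 1 atm), above the separated molecules. Treating the low modes after Grimme gives a barrier of 42.2 kcal/mol at ωB97M-V/def2-TZVP//B3LYP-D3(BJ)/def2-SVP in the gas phase, in free energy (low modes after Grimme, 1 atm), above the separated molecules. The standard state of a free energy says at which reference pressure or concentration each species is counted, a fixed concentration being the usual reference for dissolved species. Changing the standard state gives a barrier of 40.3 kcal/mol at ωB97M-V/def2-TZVP//B3LYP-D3(BJ)/def2-SVP in the gas phase, in free energy (low modes after Grimme, 1 M), above the separated molecules.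

Which zero, then? All of these start from the separated molecules. The other start is the complex of the two partners, the minimum at the reactant end of the path. Electronic energy gives a barrier of 32.3 kcal/mol at ωB97M-V/def2-TZVP//B3LYP-D3(BJ)/def2-SVP in the gas phase, in electronic energy, above the complex of the two partners. Free energy gives a barrier of 35.0 kcal/mol at ωB97M-V/def2-TZVP//B3LYP-D3(BJ)/def2-SVP in the gas phase, in free energy (low modes after Grimme, 1 M), above the complex of the two partners.

Last, where the step leads. The step ends on a -9.4 kcal/mol reaction energy at ωB97M-V/def2-TZVP//B3LYP-D3(BJ)/def2-SVP in the gas phase, in electronic energy, between the minima at the two ends of the path. A second value is a -3.9 kcal/mol reaction energy at B3LYP-D3(BJ)/def2-SVP in the gas phase, in electronic energy, between the minima at the two ends of the path. A third is a -13.8 kcal/mol reaction energy at ωB97M-V/def2-TZVP//B3LYP-D3(BJ)/def2-SVP in the gas phase, in electronic energy, between the separate, relaxed molecules of the two sides. The blind forecast of -17.0 kcal/mol for the reaction energy in electronic energy between the separate, relaxed molecules of the two sides at ωB97M-V/def2-TZVP//B3LYP-D3(BJ)/def2-SVP in the gas phase came out 3.2 kcal/mol too low.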